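Does the ring close through one motion of both new bonds, or does one bond run ahead of the other? Partner A is `C/[N:1]=[N+:5](\C)[N-:7]C(C)=O`, which bears N1, N5 and N7, and partner B is `[CH:8]#[C:2]OC`, which bears C2 and C8. N7 carries the negative formal charge and the acetyl group, N5 the positive formal charge and a methyl group, and N1 a further methyl group. C2 carries the methoxy group and C8 a hydrogen. Two bonds form, N1-C8 and N7-C2, and the three nitrogens and two carbons close to a five-membered ring. N1-N5 drops to a single bond, and C8-C2, drawn as a triple bond, ends as the ring double bond. The drawn product also fixes the orientation: the methoxy-bearing C2 meets the nitrogen with the acetyl group, and C8 meets the methyl-bearing N1.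

The bond orders are of Wiberg's kind, in the IAO basis and the charges are IAO charges, at B3LYP-D3(BJ)/def2-SVP. Do the two new bonds grow at one pace? The path has a single stage, and along the path N1-C8 and N7-C2 change together. How long are they at the saddle point? The optimised structure has lengths of 2.20 Å for N1-C8 and 2.14 Å for N7-C2 at the transition state. How far has each one come? The same structure has N1-C8 with a bond order of 0.30 and N7-C2 with a bond order of 0.29. N7-C2 and N1-C8 are about equally far along at the transition state. The bonds already present in the partners stand at N1-N5 with a bond order of 1.41 at the transition state, N5-N7 with a bond order of 1.22 and C8-C2 with a bond order of 2.39. Where on the path does this point lie? On average the two forming bonds stand at 29% of their change in bond order, and the transition state is early.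

Which partner gives electrons? Partner A has given up 0.04 e of charge at the transition state, and partner B has taken up 0.04 e of charge at the transition state.

How high is the climb? In what follows, unless something else is named, an energy here is an electronic energy at PBE0-D3(BJ)/def2-TZVP on geometries from B3LYP-D3(BJ)/def2-SVP in the gas phase, and a barrier is counted from the complex of the two partners. For this step the calculation gives a barrier of 17.7 kcal/mol in electronic energy above the complex of the two partners at PBE0-D3(BJ)/def2-TZVP//B3LYP-D3(BJ)/def2-SVP in the gas phase. What does it cost to bend each partner into shape? The electronic distortion energy of partner B at B3LYP-D3(BJ)/def2-SVP in the gas phase, 11.5 kcal/mol, is larger than that of partner A, 6.4 kcal/mol. Where does the step end? The path closes with a reaction energy in electronic energy between the minima at the two ends of the path at PBE0-D3(BJ)/def2-TZVP//B3LYP-D3(BJ)/def2-SVP in the gas phase that comes to -53.8 kcal/mol.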